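What can be read off before anything is computed? Take `CO[c:6]1o[cH:2][cH:8][cH:9]1` and `C/[N:5]=[CH:3]/C1CC1`. In the first, a ring of five atoms holds one oxygen. C6 is bonded to that oxygen and carries the methoxy group; C2 is bonded to the same oxygen and carries a hydrogen. In the second, N5 carries a methyl group, and C3 carries a cyclopropyl group and a hydrogen. What do the two make as drawn? The drawing is this: `CO[c:6]1o[cH:2][cH:8][cH:9]1.C/[N:5]=[CH:3]/C1CC1>>CO[C@:6]12O[C@H:2]([CH:8]=[CH:9]1)[N:5](C)[C@H:3]2C1CC1`. As drawn, from left to right, this step is a hetero-Diels-Alder reaction of a diene with a heterodienophile.

Which bonds change? Two bonds form, C6-C3 and C2-N5. C3-N5 drops to a single bond, C6-C9 and C8-C2 each drop to a single bond, and C9-C8 rises to a double bond. The saddle point and the minima on both sides were optimised at B3LYP-D3(BJ)/def2-SVP in the gas phase, and at the saddle point the reacting atoms form a ring of six atoms in an exo arrangement. Every other level below is a single point on those structures.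

What has to be known now? How high is the saddle point, on which side of zero does the reaction energy lie, and how far does each number depend on the level? Unless something else is named, barriers are counted from the separated molecules and given in electronic energy, in the gas phase, at B3LYP-D3(BJ)/def2-SVP. The calculation finds a barrier of 27.7 kcal/mol in electronic energy above the separated molecules at B3LYP-D3(BJ)/def2-SVP in the gas phase. For the two sides it has a reaction energy that comes to -2.1 kcal/mol in electronic energy between the separate, relaxed molecules of the two sides at B3LYP-D3(BJ)/def2-SVP in the gas phase.

How much of that belongs to this one level? The test begins with the basis set held and the functional changed. The structures now give a barrier of 38.2 kcal/mol in electronic energy above the separated molecules at B3LYP/def2-SVP//B3LYP-D3(BJ)/def2-SVP in the gas phase. The two sides show a reaction energy that comes to 8.7 kcal/mol in electronic energy between the separate, relaxed molecules of the two sides at B3LYP/def2-SVP//B3LYP-D3(BJ)/def2-SVP in the gas phase. From B3LYP-D3(BJ)/def2-SVP to B3LYP/def2-SVP//B3LYP-D3(BJ)/def2-SVP the barrier, counted from the separated molecules, rises by 10.5 kcal/mol; both barriers are in electronic energy in the gas phase.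

And the basis set? Now the functional of the geometry's level stays and the basis set changes. Here the saddle point carries a barrier of 27.7 kcal/mol in electronic energy above the separated molecules at B3LYP-D3(BJ)/6-31G(d)//B3LYP-D3(BJ)/def2-SVP in the gas phase. The two sides come out with a reaction energy that comes to -2.1 kcal/mol in electronic energy between the separate, relaxed molecules of the two sides at B3LYP-D3(BJ)/6-31G(d)//B3LYP-D3(BJ)/def2-SVP in the gas phase. From B3LYP-D3(BJ)/def2-SVP to B3LYP-D3(BJ)/6-31G(d)//B3LYP-D3(BJ)/def2-SVP the barrier, counted from the separated molecules, moves by 0.0 kcal/mol: the two values count as about the same; both barriers are in electronic energy in the gas phase.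

Three levels remain, each with a functional and a basis set unlike those of the geometry's level. What does each say? The next single point brings a barrier of 29.2 kcal/mol in electronic energy above the separated molecules at M06-2X/6-311+G(d,p)//B3LYP-D3(BJ)/def2-SVP in the gas phase. Beside it stands a reaction energy that comes to -4.8 kcal/mol in electronic energy between the separate, relaxed molecules of the two sides at M06-2X/6-311+G(d,p)//B3LYP-D3(BJ)/def2-SVP in the gas phase. From B3LYP-D3(BJ)/def2-SVP to M06-2X/6-311+G(d,p)//B3LYP-D3(BJ)/def2-SVP the barrier, counted from the separated molecules, rises by 1.5 kcal/mol; both barriers are in electronic energy in the gas phase. A further single point carries a barrier of 28.7 kcal/mol in electronic energy above the separated molecules at PBE0-D3(BJ)/def2-TZVP//B3LYP-D3(BJ)/def2-SVP in the gas phase. Its two sides show a reaction energy that comes to -4.3 kcal/mol in electronic energy between the separate, relaxed molecules of the two sides at PBE0-D3(BJ)/def2-TZVP//B3LYP-D3(BJ)/def2-SVP in the gas phase. The final single point yields a barrier of 32.0 kcal/mol in electronic energy above the separated molecules at ωB97X-D/6-311+G(d,p)//B3LYP-D3(BJ)/def2-SVP in the gas phase. With it comes a reaction energy that comes to -4.2 kcal/mol in electronic energy between the separate, relaxed molecules of the two sides at ωB97X-D/6-311+G(d,p)//B3LYP-D3(BJ)/def2-SVP in the gas phase. From B3LYP-D3(BJ)/def2-SVP to ωB97X-D/6-311+G(d,p)//B3LYP-D3(BJ)/def2-SVP the barrier, counted from the separated molecules, rises by 4.3 kcal/mol; both barriers are in electronic energy in the gas phase.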